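The ether `CC[c:1]1[cH:9][cH:12][c:8]([O:10][CH2:6]/[CH:5]=[CH:11]/C)[cH:3][cH:4]1` has its oxygen O10 on the ring carbon C8, and O10 also holds the methylene carbon C6. C6 is joined to C5, C5 is double-bonded to C11, and C11 carries a methyl group. Next to C8 in the ring stands C12, a carbon with one hydrogen, while an ethyl group sits on C1, across the ring from C8. The step as drawn is `CC[c:1]1[cH:9][cH:12][c:8]([O:10][CH2:6]/[CH:5]=[CH:11]/C)[cH:3][cH:4]1>>CC[C:1]1=[CH:9][C@@H:12]([C@H:11](C)[CH:5]=[CH2:6])[C:8](=[O:10])[CH:3]=[CH:4]1`. As drawn, from left to right, this step is a Claisen-type [3,3]-sigmatropic rearrangement of an allyl vinyl or allyl aryl ether, sulfide or amine.

Which bonds change? C12-C11 forms and O10-C6 breaks. C8-O10 rises to a double bond, C6-C5 rises to a double bond and C5-C11 drops to a single bond. In the ring of the drawn product, C9-C1 and C4-C3 are double bonds.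

What should the step cost? The forecaster reasoned that the ring would give up its special stabilisation in the product and that the barrier should pay for that loss. The forecaster thought that the methyl group on C11 should raise the barrier slightly and that the distant ethyl group should change little. The forecaster expected O10-C6 to change earlier along the path because the oxygen should be a good leaving group; it reasoned that C12-C11 should form reluctantly because that bond would disrupt the ring. The forecaster judged that the dienone should be less stable than the ether, and it concluded that the transition state should be late. The forecaster expected one concerted stage with no hidden intermediate.

Now the path. Energies are given in electronic energy at B3LYP-D3(BJ)/def2-SVP in the gas phase and a barrier is counted from the minimum at the reactant end of the path, unless something else is named. The bond orders are of Wiberg's kind, in the IAO basis. Look at C12-C11 and O10-C6: once 1% of the stretch of the path in which the bonds change lies behind, the electronic energy at B3LYP-D3(BJ)/def2-SVP in the gas phase has come to 11.4 kcal/mol above the minimum at the reactant end of the path; C12-C11 measures 2.66 Å (bond order 0.03), O10-C6 measures 1.49 Å (0.88).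

At the saddle point the six atoms of the ring in which the bonds form and break lie roughly as in the chair form of cyclohexane. Where on the path does that point lie? The transition state is reached at 56% of the stretch of the path in which the bonds change. The blind forecast that the transition state would be late does not hold: the two forming and breaking bonds have made 57% of their change in bond order at the transition state, on average: by that measure (under 40% early, over 60% late) it is central; where it lies on the way, in per cent of the stretch, is another measure.

How high is it? The calculation gives a barrier of 39.4 kcal/mol in electronic energy above the minimum at the reactant end of the path at ωB97M-V/def2-TZVP//B3LYP-D3(BJ)/def2-SVP in the gas phase. The path's own profile has a barrier of 33.5 kcal/mol in electronic energy above the minimum at the reactant end of the path at B3LYP-D3(BJ)/def2-SVP in the gas phase. The blind forecast of 33.0 kcal/mol for the barrier in electronic energy above the minimum at the reactant end of the path at B3LYP-D3(BJ)/def2-SVP in the gas phase turned out 0.5 kcal/mol too low, which counts as a hit.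

Do C12-C11 and O10-C6 change together or one after the other? O10-C6 has made half of its change by 37% of the stretch of the path in which the bonds change, and C12-C11 has made half of its change by 64% of that stretch. At the transition state, O10-C6 is further along than C12-C11. As to the sequence, the blind forecast that O10-C6 would change before C12-C11 along the path holds: along the path O10-C6 changes before C12-C11.

Now C12-C11 and O10-C6 again: once 97% of the stretch of the path in which the bonds change lies behind, the electronic energy at B3LYP-D3(BJ)/def2-SVP in the gas phase has come to 21.3 kcal/mol above the minimum at the reactant end of the path; C12-C11 measures 1.68 Å (bond order 0.84), O10-C6 measures 2.54 Å (0.04). From the point at 97% of that stretch the energy has 6.5 kcal/mol yet to fall to the minimum at the product end of the path. The step has a reaction energy that comes to 14.8 kcal/mol in electronic energy between the minima at the two ends of the path at B3LYP-D3(BJ)/def2-SVP in the gas phase. The blind forecast that the path would run in one stage holds: the path runs in one stage.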